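The bonds that have to be made in `C[c:1]1[n:2][n:7][cH:4][n:11][n:8]1.CN(C)C(=O)[C:5]#[CH:10]>>CN(C)C(=O)[C:5]1=[CH:10][C@@:1]2(C)[N:2]=[N:7][C@@H:4]1[N:11]=[N:8]2` are C1-C10 and C4-C5, and no bond is lost outright on the product side. As drawn, from left to right, this step is a Diels-Alder reaction of an azine with an alkyne. The azine is a methyl-substituted tetrazine, a six-membered ring of four nitrogen atoms and two carbon atoms. Its carbons C1 and C4 are separated by two nitrogen atoms on either side: N2 and N7 on one path, N8 and N11 on the other. C1 carries the methyl group and C4 a hydrogen. The alkyne is a terminal one: C5 carries the dimethylamide group through its carbonyl carbon, and C10 a hydrogen. The methyl-bearing C1 is joined to the hydrogen-bearing C10, and the hydrogen-bearing C4 to the amide-bearing C5. The product is a bicyclic molecule of eight ring atoms. C1 and C4 are its bridgeheads, linked by three bridges of two atoms each: N2 with N7, N8 with N11, and C10 with C5. Within the former azine ring, C1-N2, C1-N8, N7-C4 and N11-C4 each drop to a single bond, while N2-N7 and N8-N11 each rise to a double bond. C10-C5, drawn triple in the alkyne, is drawn double in the product. The geometries come from B3LYP-D3(BJ)/def2-SVP and stay the same at both levels; reaction energies are differences between the separate, relaxed molecules of the two sides; all energies are electronic energies in the gas phase. The reaction energy of this step is -38.7 kcal/mol at M06-2X/def2-TZVP, -41.3 kcal/mol at ωB97M-V/def2-TZVP; that is a shift of -2.6 kcal/mol. Within the class, over 182 counted steps, the median shift is -3.1 kcal/mol and eight of ten fall between -4.0 kcal/mol and -2.2 kcal/mol; among those counted, this step lies inside that span. With a further step of this class in hand, the class's rule gives that step's reaction energy at ωB97M-V/def2-TZVP as the one at M06-2X/def2-TZVP less 3.1 kcal/mol; 0.9 kcal/mol is the margin, that span's farthest reach from its median; what the margin covers is the shift's spread among the counted steps, not the error of either level. For this step the rule yields -38.7 kcal/mol less 3.1 kcal/mol, that is -41.8 kcal/mol; the calculation at ωB97M-V/def2-TZVP has -41.3 kcal/mol, a gap of 0.5 kcal/mol, inside the margin; if the 3.1 kcal/mol is left out, the gap comes to 2.6 kcal/mol.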